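A: Start with the groups in `c1c(nc([C:6]#[CH:9])s1)C(Nc1ccc(Cl)cc1)=O.[N-:5]=[N+:7]=[N:2]C1CCCCC1>>[n:7]1[n:2](C2CCCCC2)[cH:9][c:6]([n:5]1)-c1scc(n1)C(Nc1ccc(cc1)Cl)=O`. C6 carries the thiazole ring, C9 carries only a hydrogen, and N2 carries the cyclohexyl ring. N5 is the terminal azide nitrogen, with no substituent. The thiazole ring in turn bears the amide group.

B: And what kind of step is this?

A: This is a cycloaddition of an azide to a terminal alkyne that gives the 1,4-triazole.

B: Which bonds have to change?

A: C9-N2 and C6-N5 are the two new bonds, and they close the triazole ring of the product. No bond breaks as drawn.

B: What would one expect from the structures?

A: The forecaster was given the drawings, the changing bonds, the method and the questions, but no number. The forecaster reasoned that the barrier would mainly reflect the cost of bending the azide and the alkyne away from linearity. It expected the thiazole and its amide group to lower the acceptor orbital of the alkyne. That should reduce the barrier compared with a simple alkyl alkyne.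

B: And the shape of the transition state?

A: The forecaster expected the acceptor substituent to polarise the alkyne toward attack at C9. That would tighten C9-N2, while the substituent on C6 would lengthen C6-N5. It reasoned that the substituted nitrogen N2 would be less ready to commit. It expected C6-N5 to be the shorter of the two forming bonds.

B: What lengths does the calculation have there?

A: The saddle point shows 2.07 Å for C9-N2 and 2.24 Å for C6-N5 at the saddle point. The forecast of 2.20 Å for C9-N2 turned out 0.13 Å too long. For the bond to N5, the guess of 2.10 Å for C6-N5 lay 0.14 Å too short.

B: What about the bonding at that saddle point?

A: GFN2-xTB yielded charges and Wiberg bond orders. The computed structure shows a bond order of 0.29 for C9-N2 in the transition structure and a bond order of 0.23 for C6-N5. Beside these, it carries a bond order of 2.51 for C9-C6, a bond order of 1.46 for N2-N7 and a bond order of 2.13 for N7-N5.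

B: How high is the barrier?

A: OrbMol v2 (a neural network potential) yielded the geometries and energies. The potential aims to copy ωB97M-V with def2-TZVPD. A small network trained on similar steps at the potential's target DFT level corrected geometries and energies alike. Values are gas-phase electronic energy, counted from the complex of the two partners. The calculation returns an activation barrier of 26.4 kcal/mol. The blind forecast of 20.5 kcal/mol for the barrier lay 5.9 kcal/mol too low. Only one starting conformer and arrangement of the partners was followed.

B: And the product side?

A: The finished triazole has C9-N2 at 1.34 Å at the path's product end and C6-N5 measuring 1.36 Å at the path's product end. For the energy of the step, the computation finds a reaction energy that comes to -67.9 kcal/mol between the path's two minima.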